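Let us walk this rearrangement from one end to the other, and you keep your eyes on the atoms. We stand at the reactant end, `[H]/N=[C:8](/[N:3]=[CH2:1])[N:5](N)[CH:4]=C`, with every bond still as drawn. What do you see? A central carbon, C8, carries three nitrogens: an imine nitrogen with its hydrogen, N3, and N5. N3 is doubly bonded to the methylene carbon C1. N5 carries an amino group and, through C4, a vinyl group.

Now look at the product, `[H]/N=[C:8](/[N:3]([CH2-:1])[CH:4]=C)[N:5]=[NH2+]`. Where has the vinyl group gone? It hangs on N3. So C4-N3 forms and N5-C4 breaks, and the vinyl carbon C4 has passed from one nitrogen of C8 to the other. The drawing changes around these two bonds as well. C1-N3 drops to a single bond, leaving C1 as a methylene carbon with a formal negative charge. The bond from N5 to its amino group rises to a double bond, and the former amino nitrogen is drawn with a formal positive charge.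

That leaves you with questions which the drawings cannot settle. How is the path shaped between the two ends? Where on it does the transition state lie? How do the two bonds at C4 stand when the molecule gets there? And how high is the climb?

Two conventions must be fixed, since we are about to quote quantities. On the energies, the level is B3LYP-D3(BJ)/def2-SVP in the gas phase and the energies are given in electronic energy, unless something else is named; a barrier is counted from the minimum at the reactant end of the path. On the bonding, bond orders are Wiberg bond orders in the IAO basis and charges are IAO charges.

Take the shape of the route to begin with: the path runs in two stages through a single transition state, with no minimum between them. Keep that in mind while we stop at a point in the middle. What is there to look at? The carbon C4, and its distance to each of the two nitrogens. The computed geometry tells you that at 50% of the stretch of the path in which the bonds change the electronic energy at B3LYP-D3(BJ)/def2-SVP in the gas phase is 48.7 kcal/mol above the minimum at the reactant end of the path, with C4-N3 at 1.78 Å (bond order 0.44), N5-C4 at 1.63 Å (0.78).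

Where do you go from here? Towards the top. In the calculation, the transition state lies at 61% of the stretch of the path in which the bonds change. How does that place read in terms of the bonding? There, judged by how far the bond changes have come, the transition state is late. And which of the two bonds at C4 has come further at that place? The bond orders say that C4-N3 is further along than N5-C4 at the transition state.

Now the height, which you have been waiting for. The saddle point stands for a barrier in electronic energy above the minimum at the reactant end of the path at B3LYP-D3(BJ)/def2-SVP in the gas phase that comes to 56.1 kcal/mol. A second energy on the same geometries yields a barrier in electronic energy above the minimum at the reactant end of the path at ωB97M-V/def2-TZVP//B3LYP-D3(BJ)/def2-SVP in the gas phase that comes to 58.0 kcal/mol.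

What remains to look at? The far end of the stretch, where you check again how C4 stands towards N3 and N5 and where the energy has settled. For this end the optimised path shows that at 100% of the stretch of the path in which the bonds change the electronic energy at B3LYP-D3(BJ)/def2-SVP in the gas phase is 37.7 kcal/mol above the minimum at the reactant end of the path, with C4-N3 at 1.45 Å (bond order 0.97), N5-C4 at 2.34 Å (0.06).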